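In the reaction `C/[C:6](=[CH:9]/[C:8](C(F)(F)F)=[O:5])[O:3][C:7](=O)c1ccoc1>>C[C:6](/[CH:9]=[C:8](/C(F)(F)F)[O:5][C:7](=O)c1ccoc1)=[O:3]`, which bonds change, and how far does the barrier of such a step move from one kind of calculation to another?

O5-C7 has to be made and O3-C7 has to be broken. As drawn, from left to right, this step is a 1,5-shift of an acyl group between the two oxygens of an enol ester of a 1,3-dicarbonyl compound.

Start with the reactant, `C/[C:6](=[CH:9]/[C:8](=[O:5])C(F)(F)F)[O:3][C:7](=O)c1ccoc1`. Its backbone runs from a methyl group through C6, C9 and C8 to a trifluoromethyl group. C6 carries the methyl group and O3, and a double bond joins it to C9, which bears one hydrogen. C8 is bonded to C9 by a single bond, carries the trifluoromethyl group and has a double bond to O5, which bears nothing else. As drawn, O3 and C8 stand on the same side of the C6-C9 double bond.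

O3 links C6 to the acyl group. C7 has a carbonyl oxygen of its own and is bonded to a carbon of a furan ring, the ring carbon next but one to the ring oxygen. Neither that carbonyl oxygen nor the furan ring is among the bonds that change.

While the acyl group changes oxygens, the backbone changes too: O5-C8 drops to a single bond, C8-C9 rises to a double bond, C9-C6 drops to a single bond and C6-O3 rises to a double bond. The product, `C[C:6](=[O:3])/[CH:9]=[C:8](\[O:5][C:7](=O)c1ccoc1)C(F)(F)F`, is a methyl ketone at C6 and an enol ester at C8, with O5 and C6 on the same side of the new double bond, as drawn.

Both barriers are electronic energies in the gas phase, counted from the reactant at its lowest located minimum, on geometries from B3LYP-D3(BJ)/def2-SVP. This step's barrier reads 17.3 kcal/mol at B3LYP/def2-SVP and 16.9 kcal/mol at B3LYP-D3(BJ)/def2-SVP, a move by -0.4 kcal/mol. For that change the class's median is -0.1 kcal/mol over 208 steps computed alike; eight of ten lie between -1.8 kcal/mol and +0.3 kcal/mol; this step lies inside that span. A small median move, -0.1 kcal/mol: what counts on a next step of this class computed alike is the allowance, 1.7 kcal/mol around the barrier at B3LYP/def2-SVP with the median added: it held in eight of ten or more of these steps. This step's own sum, 17.2 kcal/mol, misses its barrier at B3LYP-D3(BJ)/def2-SVP by 0.3 kcal/mol: within the allowance; with nothing added the two barriers lie 0.4 kcal/mol apart; this step is itself among the 208 steps counted.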